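Exam question: follow the step below along its path, from the reactant end to the product end, and state where its transition state lies and how high its barrier is. The step is `CO[c:3]1[cH:2][cH:1]oc(=O)[cH:9]1.C[C:6]#[C:4]C=O>>CO[C:3]1=[CH:2][C@H:1]2OC(=O)[C@@H:9]1[C:6](C)=[C:4]2C=O`.

At the reactant end stand the two partners, `CO[c:3]1[cH:2][cH:1]oc(=O)[cH:9]1` and `C[C:6]#[C:4]C=O`. The ring partner is six-membered and holds one oxygen atom, with a carbonyl carbon next to that oxygen. Going round the ring from the oxygen one meets C1, C2, C3 and C9, and C9 is bonded to the carbonyl carbon. C3 bears the methoxy group, and C1, C2 and C9 each bear one hydrogen. Written with localised bonds, the ring has double bonds at C2-C1 and C9-C3, joined by the single bond C3-C2. The other partner is a short chain around the triple bond C6-C4: C6 bears a methyl group and C4 bears an aldehyde group.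

The step drawn here, read from left to right, is a Diels-Alder reaction of a 2-pyrone with an alkyne.

Comparing the two sides of the drawing gives the bonds at stake. C9-C6 forms and C1-C4 forms, so two bonds form and no bond breaks. Each of C1 and C9 keeps its hydrogen and gains one new bond to carbon. C6 keeps its methyl group and C4 its aldehyde group. The product, `CO[C:3]1=[CH:2][C@H:1]2OC(=O)[C@@H:9]1[C:6](C)=[C:4]2C=O`, holds a new six-membered carbon ring, bridged by the ring oxygen and the carbonyl carbon. In the drawn product C3-C2 rises to a double bond, C9-C3 and C2-C1 each drop to a single bond, and C6-C4 drops to a double bond.

The path itself comes next. Barriers are counted from the complex of the two partners; unless something else is named they are given in electronic energy, in the gas phase, at B3LYP-D3(BJ)/def2-SVP. The bond orders are of Wiberg's kind, in the IAO basis. Look at C9 with C6 and at C1 with C4: at 2% of the stretch of the path in which the bonds change the electronic energy at B3LYP-D3(BJ)/def2-SVP in the gas phase is 16.7 kcal/mol above the complex of the two partners, with C9-C6 at 2.58 Å (bond order 0.07), C1-C4 at 2.70 Å (0.04).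

Where does the transition state lie? The transition state comes at 41% of the stretch of the path in which the bonds change. How far have the bond changes come there? Judged by how far the bond changes have come at the transition state, 35% on average (under 40% early, over 60% late), the transition state is early; the per cent of the stretch says where it lies on the way, which is another measure. How high does the transition state stand? The calculation gives a barrier in electronic energy above the complex of the two partners at B3LYP-D3(BJ)/def2-SVP in the gas phase that comes to 28.3 kcal/mol. Beside it stands a barrier in electronic energy above the complex of the two partners at ωB97M-V/def2-TZVP//B3LYP-D3(BJ)/def2-SVP in the gas phase that comes to 29.5 kcal/mol. Along the path the bonds change in one stage.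

Turn again to C9-C6 and C1-C4: at 50% of the stretch of the path in which the bonds change the electronic energy at B3LYP-D3(BJ)/def2-SVP in the gas phase is 26.8 kcal/mol above the complex of the two partners, with C9-C6 at 1.96 Å (bond order 0.56), C1-C4 at 2.23 Å (0.39). The point at 50% of that stretch is not the path's end: its energy stands 56.9 kcal/mol above the minimum at the product end of the path. The whole path has a reaction energy in electronic energy between the minima at the two ends of the path at B3LYP-D3(BJ)/def2-SVP in the gas phase that comes to -30.1 kcal/mol.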